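`[BH3-:1][NH3+:6].Fc1ccccc1[C:4](C1CC1)=[O:5]>>[BH2:1][NH2:6].Fc1ccccc1[C@H:4](C1CC1)[OH:5]`

`[BH3-:1][NH3+:6].Fc1ccc([C:4](C2CC2)=[O:5])cc1>>[BH2:1][NH2:6].Fc1ccc([C@H:4](C2CC2)[OH:5])cc1`

The pair shown is made of two reactions of a single class: from left to right as drawn, a transfer of two hydrogens from an amine borane to a carbonyl group each time.

One fluorine on the phenyl ring is the single change between the two: in the 2-fluorophenyl member it stands on the ring carbon next to the one that carries C4, and in the 4-fluorophenyl member on the ring carbon opposite that one. On the left-hand side of each reaction stand two molecules: the amine borane, with B1 bonded to N6, H1 on boron and H6 on nitrogen, and the carbonyl compound, whose C4 carries the fluorophenyl ring and a three-membered ring and is double-bonded to O5. On the right-hand side stand the boron-nitrogen compound, stripped of H1 and H6, and the alcohol. The right-hand side has two bonds that the left-hand side has not, H1-C4 and H6-O5. Two bonds are gone, B1-H1 and H6-N6. C4-O5 drops to a single bond. The fluorine keeps its place on both sides of each reaction, on no atom whose bonds change and next to none: between it and C4 lie two ring carbons in the 2-fluorophenyl member and four in the 4-fluorophenyl member.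

Reaction energies are ranked with their signs, the more negative being the lower, and not ranked at 1.0 kcal/mol or less apart; the same structures, optimised at B3LYP-D3(BJ)/def2-SVP, are used for both kinds of energy, and the harmonic frequencies come from that level; the reaction energies compared come from the single level B3LYP-D3(BJ)/def2-SVP, for the gas phase; right-hand side less left-hand side, taken between the separate, relaxed molecules of the two sides: that is either member's reaction energy; each free energy is that of ideal gases at 1 atm and 298.15 K. In electronic energy the 2-fluorophenyl member shows a reaction energy of -15.0 kcal/mol, the 4-fluorophenyl member one of -12.7 kcal/mol; the difference comes to 2.3 kcal/mol, and the lower value belongs to the 2-fluorophenyl member. The 2-fluorophenyl member has a reaction energy of -13.6 kcal/mol in free energy, the 4-fluorophenyl member one of -11.4 kcal/mol; the 2-fluorophenyl member's reaction energy is the lower of the two, by 2.2 kcal/mol. On paper, the 4-fluorophenyl member's reaction forwards and the 2-fluorophenyl member's backwards add up to an exchange, whose energy is the 4-fluorophenyl member's reaction energy less the 2-fluorophenyl member's. On going from electronic energy to free energy the reaction energy of the 2-fluorophenyl member shifts by +1.4 kcal/mol, the one of the 4-fluorophenyl member by +1.3 kcal/mol: the difference goes from +2.3 kcal/mol to +2.2 kcal/mol, a change of 0.1 kcal/mol. For this class the count runs over 271 pairs, which draw on 249 reactions: the median shift of a reaction energy is 2.0 kcal/mol in size, the median change of a difference 0.4 kcal/mol; eight in ten differences change by 0.8 kcal/mol or less; a lower member can be named in electronic energy in 198 pairs: in free energy the same member is lower in 184, the other in none, and the call is too close in 14; this pair is part of that count. Looking ahead to the next pair of this class, take the difference in free energy to be its value in electronic energy: within 0.8 kcal/mol of that value eight times out of ten; of the 198 ranked pairs the ranking survives in 184; single reaction energies are shifted at least twice as much, 2.0 kcal/mol against 0.4 kcal/mol in the median; the 0.8 kcal/mol reflects how the differences scatter, not how accurate the harmonic treatment is. This pair: a change of 0.1 kcal/mol in the difference, within the 0.8 kcal/mol that covers eight pairs in ten; in electronic energy as in free energy, the lower reaction energy belongs to the 2-fluorophenyl member.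

How often such an estimate holds was counted on some computed cases of the class; for further cases it may hold less often.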